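`N#CC[S@:7]([S:6][CH3:4])=[O:5]`

Start with the groups at the reacting atoms. S7 carries a cyanomethyl group and the oxygen O5 and is bonded to S6; S6 carries the methyl carbon C4, and H4 is one of the three hydrogens on C4. The step as drawn: `N#CC[S@:7]([S:6][CH3:4])=[O:5]>>[CH2:4]=[S:6].N#CC[S:7][OH:5]`. The step drawn here, read from left to right, is a syn elimination of a thiosulfinate over five centres, giving a thiocarbonyl compound and a sulfenic acid. Reactant side: one molecule, the thiosulfinate `[CH3:4][S:6][S@:7](=[O:5])CC#N`, with S7 as its stereocentre. Product side: two separate molecules. The first, `[CH2:4]=[S:6]`, is thioformaldehyde, built from C4 and S6, with the two remaining hydrogens on C4. The second, `N#CC[S:7][OH:5]`, is the sulfenic acid, with the cyanomethyl group on S7 and the hydroxyl hydrogen (the former H4) on O5. New on the product side: H4-O5. Gone: H4-C4 and S6-S7. C4-S6 rises to a double bond, and S7-O5 drops to a single bond. The energies are electronic, in the gas phase; both levels are run on one set of geometries, from B3LYP-D3(BJ)/def2-SVP; a reaction energy is the difference between the separate, relaxed molecules of the two sides. For this step the calculation gives a reaction energy of 13.2 kcal/mol at B3LYP/def2-SVP and of 19.6 kcal/mol at B3LYP-D3(BJ)/def2-SVP; that is a shift of +6.4 kcal/mol. Among the 83 steps counted for this class, the shift has its median at +7.3 kcal/mol; +6.1 kcal/mol to +8.6 kcal/mol holds eight of ten; this step is among those counted and lies inside that span. With a further step of this class in hand, add 7.3 kcal/mol to the value at B3LYP/def2-SVP, and the result estimates that step's reaction energy at B3LYP-D3(BJ)/def2-SVP, with a margin of 1.3 kcal/mol (how far that span reaches from its median); that margin is on the change of level alone. This step by the rule: 13.2 kcal/mol plus 7.3 kcal/mol comes to 20.5 kcal/mol; the value computed at B3LYP-D3(BJ)/def2-SVP is 19.6 kcal/mol; the difference, 0.9 kcal/mol, is inside the margin.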